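What can be read off the drawings before any energy is asked for? In `CC[C:8]#[N+:7][O-:5]` an ethyl group sits on C8, and the chain C8, N7, O5 carries a positive formal charge on N7 and a negative one on O5. In `C[C:4](F)=[CH2:6]` C4 bears a methyl group and a fluorine, while C6 is a plain methylene end. C8-C4 forms and O5-C6 forms, giving `CC[C:8]1=[N:7][O:5][CH2:6][C@@:4]1(C)F`. C4-C6 drops to a single bond, and C8-N7 drops from a triple to a double bond. At the saddle point the reacting atoms form a ring of five atoms.

How high would one place the climb from the drawings alone? The forecaster reasoned that additions of this dipole to simple alkenes in the gas phase should cost little. It thought that the fluorine should not add much to the barrier. It expected the substituted C4 to put the value somewhat above that of a plain terminal alkene. For the reaction energy the forecaster argued that two pi bonds would be traded for two sigma bonds and that the formal charges would vanish. It expected a strongly negative value.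

A number means nothing until its convention is fixed: the level is ωB97M-V/def2-TZVP//B3LYP-D3(BJ)/def2-SVP in the gas phase and the energies are given in electronic energy, unless something else is named; a barrier is counted from the separated molecules. On that footing the saddle point stands for a 19.3 kcal/mol barrier in electronic energy above the separated molecules at ωB97M-V/def2-TZVP//B3LYP-D3(BJ)/def2-SVP in the gas phase. The blind forecast of 12.5 kcal/mol for the barrier in electronic energy above the separated molecules at ωB97M-V/def2-TZVP//B3LYP-D3(BJ)/def2-SVP in the gas phase was 6.8 kcal/mol too low. For the other end of the path the calculation finds a reaction energy in electronic energy between the separate, relaxed molecules of the two sides at ωB97M-V/def2-TZVP//B3LYP-D3(BJ)/def2-SVP in the gas phase that comes to -45.9 kcal/mol. As for that energy, the blind forecast of -42.0 kcal/mol for the reaction energy in electronic energy between the separate, relaxed molecules of the two sides at ωB97M-V/def2-TZVP//B3LYP-D3(BJ)/def2-SVP in the gas phase was 3.9 kcal/mol too high.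

Which kind of energy is meant, though? With the vibrational ground level included, going from electronic energy to electronic energy with zero-point energy at B3LYP-D3(BJ)/def2-SVP in the gas phase moves the barrier, counted from the separated molecules, by 0.7 kcal/mol, which counts as about the same. The enthalpy of activation is the gap in enthalpy between the transition state and the starting point, that is, the electronic gap corrected for zero-point and thermal energy. Here going from electronic energy to enthalpy at B3LYP-D3(BJ)/def2-SVP in the gas phase moves the barrier, counted from the separated molecules, by 0.1 kcal/mol, which counts as about the same. The next kind gives a 32.6 kcal/mol barrier in free energy (harmonic, 1 atm) above the separated molecules at ωB97M-V/def2-TZVP//B3LYP-D3(BJ)/def2-SVP in the gas phase. What does the treatment of the low modes do? It leads to a 33.0 kcal/mol barrier in free energy (low modes after Grimme, 1 atm) above the separated molecules at ωB97M-V/def2-TZVP//B3LYP-D3(BJ)/def2-SVP in the gas phase. And the standard state? With both choices changed the result is a 31.1 kcal/mol barrier in free energy (low modes after Grimme, 1 M) above the separated molecules at ωB97M-V/def2-TZVP//B3LYP-D3(BJ)/def2-SVP in the gas phase.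

From where is the count taken? The two partners form a complex, and from it the same saddle point means a 24.1 kcal/mol barrier in electronic energy above the complex of the two partners at ωB97M-V/def2-TZVP//B3LYP-D3(BJ)/def2-SVP in the gas phase.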